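Which bonds change in `[N-:2]=[N+:6]=[O:1].C[Si](C)(C)CC[C:7]#[CH:5]>>C[Si](C)(C)CC[c:7]1[o:1][n:6][n:2][cH:5]1`, what does its transition state look like, and how high is its barrier?

C5 is the terminal alkyne carbon and bears one hydrogen, whereas C7 carries the chain of two methylene groups that ends at the trimethylsilyl group. The other molecule is an open chain of three atoms, with N6 in the middle, O1 at one end and N2 at the other; as drawn, N6 carries a positive and N2 a negative formal charge. As drawn, from left to right, this step is a 1,3-dipolar cycloaddition of nitrous oxide to an alkyne. Partner A is `[N-:2]=[N+:6]=[O:1]`, which bears O1, N2 and N6, and partner B is `[CH:5]#[C:7]CC[Si](C)(C)C`, which bears C5 and C7. Two bonds form, O1-C7 and N2-C5, and these close the ring of the product. The chain stays on C7, so it stands next to O1 in the ring, and C5 keeps its hydrogen.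

From the structures the forecaster reasoned that N2 would be the nucleophilic end of partner A (probably a mistake, since in nitrous oxide that is usually the oxygen) and that O1 would be reluctant to give up its bonding to N6. The forecaster thought that the chain on C7 would push bond formation toward the unsubstituted carbon C5. On that reasoning, both effects should point the same way, with N2-C5 further along at the transition state. It expected O1-C7 to be noticeably longer than N2-C5 there. The forecaster argued that partner A would have to lose much of its cumulated pi bonding and that partner B would offer no electron-withdrawing activation. It concluded that both should raise the barrier.

Now the calculation. The optimised structure has a single imaginary frequency of 487i cm-1 and lengths of 2.19 Å for O1-C7 and 2.02 Å for N2-C5 at the transition state. For the oxygen-carbon contact, the forecast of 2.45 Å for O1-C7 turned out 0.26 Å too long. The forecast of 2.12 Å for N2-C5 turned out 0.10 Å too long, which counts as a hit.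

To follow the bonds along the path, by bond order is meant the Wiberg bond order in the IAO basis, by charge the IAO charge, at B3LYP-D3(BJ)/def2-SVP. O1-C7 has covered 21% of the way to its product bond order at the transition state, and N2-C5 has covered 31% of the way to its product bond order. On average the two forming bonds stand at 26% of their change in bond order, and the transition state is early. Of the bonds already present, the structure shows O1-N6 with a bond order of 1.43 at the transition state, N6-N2 with a bond order of 2.12 and C7-C5 with a bond order of 2.48. Along the path the bonds change in one stage. The blind forecast that N2-C5 would be further along than O1-C7 at the transition state has the numbers leaning in its favour: they put N2-C5 ahead, though not by enough on every measure for a firm call.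

For the energies that come next, the setting, unless another is named: electronic energy, ωB97M-V/def2-TZVP//B3LYP-D3(BJ)/def2-SVP, the gas phase, with a barrier measured from the separated molecules. Which pairing of frontier orbitals lies closer? Between the two partners, the gap from the HOMO of partner A to the LUMO of partner B at B3LYP-D3(BJ)/def2-SVP, 10.3 eV, is larger than the gap from the HOMO of partner B to the LUMO of partner A at B3LYP-D3(BJ)/def2-SVP, 6.6 eV. What does it cost to bend each partner into shape? Here the electronic distortion energy of partner A at B3LYP-D3(BJ)/def2-SVP in the gas phase, 29.9 kcal/mol, is larger than that of partner B, 8.3 kcal/mol. Set against that cost stands an electronic interaction energy of -16.1 kcal/mol between the two distorted partners at the transition state at B3LYP-D3(BJ)/def2-SVP in the gas phase.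

How high is the barrier? The calculation arrives at a barrier that comes to 27.5 kcal/mol in electronic energy above the separated molecules at ωB97M-V/def2-TZVP//B3LYP-D3(BJ)/def2-SVP in the gas phase. The blind forecast of 30.0 kcal/mol for the barrier in electronic energy above the separated molecules at ωB97M-V/def2-TZVP//B3LYP-D3(BJ)/def2-SVP in the gas phase turned out 2.5 kcal/mol too high. The step closes with a reaction energy that comes to -48.0 kcal/mol in electronic energy between the separate, relaxed molecules of the two sides at ωB97M-V/def2-TZVP//B3LYP-D3(BJ)/def2-SVP in the gas phase.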